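Start with what hangs on the reacting atoms in `C/[CH:1]=[CH:6]/[CH2:3][O:9]/[CH:7]=[CH:4]\c1ccncc1`. C1 is one end of an alkene and carries a methyl group. Its alkene partner C6 is joined to the methylene carbon C3, and C3 is bound to the ether oxygen O9. On the other side of O9 stands a second alkene, C7 and C4, with C7 on the oxygen and C4 carrying the pyridyl ring. The molecule is an allyl vinyl ether with a substituent at each of its two outer carbons.

The product is `C[C@@H:1]([CH:6]=[CH2:3])[C@@H:4](c1ccncc1)[CH:7]=[O:9]`. Reading one drawing against the other, C4-C1 forms and O9-C3 breaks. C7-O9 rises to a double bond, the aldehyde group of the product, and C3-C6 rises to a double bond, the new vinyl group. C4-C7 drops to a single bond, and C6-C1 drops to a single bond. C1 and C4 both end up as stereocentres, side by side, one with the methyl group and one with the pyridyl ring.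

At the saddle point the reacting atoms form a ring of six atoms, and the calculation finds it in a boat shape. The saddle point and the minima on both sides of it were optimised at B3LYP-D3(BJ)/def2-SVP; every other level named below is a single-point energy on those structures.

How high is the barrier at the level of the geometries? What does the dispersion term do to it? What does another level give on the same structures, for the barrier and for the reaction energy?

A word on the convention: barriers are counted from the reactant at its lowest located minimum; unless something else is named they are given in electronic energy, in the gas phase, at B3LYP-D3(BJ)/def2-SVP. The rearrangement has a 27.0 kcal/mol barrier in electronic energy above the reactant at its lowest located minimum at B3LYP-D3(BJ)/def2-SVP in the gas phase. Across the step the calculation gives a reaction energy of -9.8 kcal/mol in electronic energy between the separate, relaxed molecules of the two sides at B3LYP-D3(BJ)/def2-SVP in the gas phase.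

Next, the dispersion term is left out. That leaves a 33.0 kcal/mol barrier in electronic energy above the reactant at its lowest located minimum at B3LYP/def2-SVP//B3LYP-D3(BJ)/def2-SVP in the gas phase. Put as a shift, at B3LYP-D3(BJ)/def2-SVP, in electronic energy, the D3(BJ) dispersion term lowers the barrier, counted from the reactant at its lowest located minimum, by 6.0 kcal/mol. The energy balance of the step is then a reaction energy of -4.8 kcal/mol in electronic energy between the separate, relaxed molecules of the two sides at B3LYP/def2-SVP//B3LYP-D3(BJ)/def2-SVP in the gas phase.

Then comes the remaining level. Here the step shows a 34.0 kcal/mol barrier in electronic energy above the reactant at its lowest located minimum at ωB97M-V/def2-TZVP//B3LYP-D3(BJ)/def2-SVP in the gas phase. The aldehyde comes out with a reaction energy of -13.5 kcal/mol in electronic energy between the separate, relaxed molecules of the two sides at ωB97M-V/def2-TZVP//B3LYP-D3(BJ)/def2-SVP in the gas phase. Against the level of the geometries, in electronic energy in the gas phase, the change from B3LYP-D3(BJ)/def2-SVP to ωB97M-V/def2-TZVP//B3LYP-D3(BJ)/def2-SVP raises the barrier, counted from the reactant at its lowest located minimum, by 7.0 kcal/mol.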